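What changes in each of the two reactions below, and how do their computed numbers stand against each other? The first reaction is `C/[CH:2]=[C:7](\N)[NH:4][NH2:12]>>[H]/[N:12]=[NH+:4]\[C-:7](N)[CH2:2]C`, and the second reaction is `C[C:9](=[O:13])/[CH:8]=[CH:1]/O>>C[C:9]1=[CH:8][C@@H:1](O)[O:13]1`.

Take the first reaction whole. The molecule that goes in is a small open molecule of three carbons and three nitrogens, neutral and drawn with no formal charge. C2 carries one hydrogen and a methyl group and is joined by a double bond to C7. C7 bears an amino group and a hydrazino group. In the hydrazino group the inner nitrogen N4 holds one hydrogen and the terminal nitrogen N12 holds two, H12 among them. The change is a shift of H12 from N12 to C2 across the chain. C2-H12 forms and N12-H12 breaks. C7-C2 drops to a single bond, and N4-N12 rises to a double bond. N4-C7 is drawn as a single line on both sides of the arrow. What comes out is again one molecule, and it holds three things that the reactant lacks. C2 and its methyl group now make up an ethyl group on C7, the terminal nitrogen is tied to N4 by a double bond and keeps one hydrogen, and two formal charges have appeared, a plus on N4 and a minus on C7. The two charges cancel, and the product is neutral overall. Counted off the drawing, the reactant has nine bonds to hydrogen: three in the methyl group, one at C2, two in the amino group, one at N4 and two at N12. The product has nine as well: five in the ethyl group, two in the amino group, one at N4 and one at N12. One of the nine is exchanged for a new one, and H12 is the atom in both. At the transition state the reacting atoms C2, C7, N4, N12 and H12 form a ring of five atoms. The calculation follows the molecule through that ring from reactant to product. All barriers here stand at ωB97M-V/def2-TZVP on geometries from B3LYP-D3(BJ)/def2-SVP in the gas phase; each barrier is counted from the minimum at the reactant end of the path. Zero-point and thermal terms come from a frequency calculation at B3LYP-D3(BJ)/def2-SVP, at 298.15 K. For the first reaction, in kcal/mol: 39.1 in electronic energy, 35.8 with zero-point energy, 35.3 as an enthalpy, 36.6 as a free energy (harmonic, 1 atm), 36.5 as a free energy (low modes after Grimme, 1 M).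

The second reaction starts from another open chain, this one of four carbons and two oxygens. A methyl group sits on C9, and C9 carries the oxygen O13 by a double bond, a ketone group. C9 is joined to C8, C8 is joined by a double bond to C1, and C1 bears a hydroxyl group. C8 and C1 hold one hydrogen each. One bond forms here, C1-O13, between the ketone oxygen and the carbon that bears the hydroxyl group. Three other bonds change along the chain: C1-C8 drops to a single bond, C9-C8 rises to a double bond, and C9-O13 drops to a single bond. Every atom keeps the neighbours it had, and O13 and C1 become neighbours as well. What comes out is a ring of four atoms, three carbons and one oxygen: C1, C8, C9 and O13. The methyl group stays on C9, the double bond of the ring lies between C9 and C8, and C1 now holds its hydroxyl group, its hydrogen, C8 and O13. The ketone group is gone, and O13 links two carbons by single bonds. C1 is drawn as a stereocentre in the product. Neither side carries a formal charge. The drawing shows six bonds to hydrogen on each side: three in the methyl group, one at C8, one at C1 and one in the hydroxyl group. All six stand unchanged. At the transition state the reacting atoms form a ring of four atoms, C1, C8, C9 and O13. The second reaction's barrier in kcal/mol: electronic energy 38.2; with zero-point energy 37.5; enthalpy 37.0; free energy (harmonic, 1 atm) 38.3; free energy (low modes after Grimme, 1 M) 38.2.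

Both drawings hold one structure on each side of the arrow. A move of the standard state from 1 atm to 1 M changes neither free-energy barrier: one species goes in and one saddle point comes out in each reaction. Apart from the standard state, the last step moves the first reaction's barrier by about -0.1 and the second's by about 0.0 kcal/mol: the low modes' treatment after Grimme.

The two reactants are alike in size: each has six heavy atoms and a carbon-carbon double bond in an open chain, and each bears a methyl group. Each reaction also moves a double bond to a new place, between the two nitrogens of the chain in the first reaction and between a different pair of carbons in the second. Their elements differ: the first reaction has nitrogen where the second has oxygen. The first product is still an open chain, whereas the second product is a ring. The first reaction takes a hydrogen from one heavy atom to another, and the second leaves every hydrogen on the atom that held it. Formal charges appear in the first product, and in the second product there are none. The ring at the transition state holds a hydrogen in the first reaction and heavy atoms alone in the second. The two drawings differ in much else besides. Side by side, in the first reaction a hydrogen is among the atoms whose bonds form or break, in the second reaction none is; both start from one molecule and end as one; the two are paired because their electronic barriers lie within 5.0 kcal/mol, their heavy atoms within three, they share no molecule and are not of one class. The two barriers, within 1.0 kcal/mol of each other in electronic energy, lie 1.7 kcal/mol apart in free energy (low modes after Grimme, 1 M), the second reaction's the higher. Zero-point energy changes the first reaction's barrier less the second's by -2.6, the step to enthalpy by 0.0, the step to free energy by 0.0 and the last step by 0.0 kcal/mol: -2.6 kcal/mol in all, from +0.9 kcal/mol in electronic energy to -1.7 kcal/mol in free energy (low modes after Grimme, 1 M); a plus raises the first reaction's barrier against the second's. No other step moves the gap as far as zero-point energy does; among pairs of this kind (a hydrogen at the changing bonds in one reaction alone; both from one molecule to one) drawn as this one is, computed alike, in which one step leads at all, it is that step in 74 of every 100. Zero-point energy shifts the first reaction's barrier by -3.3 and the second reaction's by -0.7 kcal/mol; 2.6 kcal/mol lies between the two steps, and the lower one is the first reaction's.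

N12-H12 sits at the open end of the chain as drawn, on the terminal nitrogen N12, which is bonded to N4. Above 2,500 cm-1 the first reaction has nine modes in the reactant and eight at the saddle point, the second six and six; in both the first count equals the number of bonds to hydrogen atoms; N12-H12, the one bond to hydrogen that breaks in the first reaction, stands beside one such mode that is missing at its saddle point; the second reaction has no bond to hydrogen that breaks and keeps every such mode. Taking the bonds to hydrogen apart from everything else, the first reaction's zero-point step has -5.2 from the modes above 2,500 cm-1 and +1.9 kcal/mol from all other modes together, the second's -0.1 and -0.6 kcal/mol: the part of the modes above 2,500 cm-1 is the lower in the first reaction, by 5.1 kcal/mol. In the pair at hand, as in 79 of 100 pairs of this kind, the reaction with a hydrogen among the atoms whose bonds form or break has the lower zero-point step; this share is counted over all pairs of the kind, and asks only which zero-point step is the lower. The modes above 2,500 cm-1 are the stretches of the bonds to hydrogen; in the first reaction the hydrogen whose bond breaks has no such stretch at the saddle point, and that stretch's zero-point energy comes off the barrier; of the 5.1 kcal/mol that the modes above 2,500 cm-1 put between the two zero-point steps, all other modes together take back 2.5 kcal/mol.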